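`C[C@H:5]1[N:2]=[N:3][CH2:8][CH:4]=[C:1]1C1OCCO1>>C/[CH:5]=[C:1](\C1OCCO1)[CH:4]=[CH2:8].[N:2]#[N:3]`

`C[C@@H:5]1[N:2]=[N:3][CH2:8][CH:4]=[C:1]1Cl>>C/[CH:5]=[C:1](\Cl)[CH:4]=[CH2:8].[N:2]#[N:3]`

Taken from left to right as drawn, the one reaction is a retro-Diels-Alder loss of dinitrogen from a 3,6-dihydropyridazine to a diene and so is the other.

Single change between the two: C1 bears a 1,3-dioxolan-2-yl group in the 1,3-dioxolan-2-yl member and a chlorine atom in the chloro member. The first group is attached through the carbon between its two oxygens, the chlorine directly. Left-hand side, both members: one molecule, a six-membered ring with two adjacent nitrogens. Ring atoms in sequence: C5, N2, N3, C8, C4, C1, with C1 joined back to C5. A methyl group sits on C5. Drawn double in the ring: N2-N3 and C1-C4. Right-hand side, both members: two molecules, dinitrogen from N2 and N3, and an open-chain diene on the carbons C5, C1, C4, C8. Bond changes, the same for both members: C5-N2 and C8-N3 break. C5-C1 rises to a double bond, and so does C4-C8. C1-C4 drops to a single bond. N2-N3 is a triple bond on the right. No pair of atoms unbonded on the left is bonded on the right. The changed group sits on C1 on both sides, and C1 is itself an atom whose bonds change. On the left, C1 is a ring carbon next to C5, an end of the C5-N2 bond that breaks. On the right, C1 is an inner carbon of the diene, between C5 and C4.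

One definition serves both members: right-hand side less left-hand side, taken between the separate, relaxed molecules of the two sides; the structures of reactants and products were optimised once, at B3LYP-D3(BJ)/def2-SVP, and their harmonic frequencies come from that level too; which member has the lower, that is the more negative, reaction energy is said only for differences above 1.0 kcal/mol; neither the level nor the medium changes: each number is a reaction energy at B3LYP-D3(BJ)/def2-SVP in the gas phase; a molecule's zero-point-corrected energy takes in, beside the electronic energy, the energy that its harmonic vibrations keep at absolute zero.

The reaction energies in electronic energy are -27.8 kcal/mol (the 1,3-dioxolan-2-yl member) and -33.9 kcal/mol (the chloro member): a difference of 6.1 kcal/mol, and the chloro member lies lower.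

The 1,3-dioxolan-2-yl member has a reaction energy of -31.8 kcal/mol in the zero-point-corrected energy, the chloro member one of -38.3 kcal/mol: a difference of 6.5 kcal/mol, and the chloro member lies lower.

The difference, the chloro member's reaction energy less the 1,3-dioxolan-2-yl member's, is itself a reaction energy: that of a formal exchange, the chloro member's reaction run forwards and the 1,3-dioxolan-2-yl member's run backwards.

As the kind of energy changes, the 1,3-dioxolan-2-yl member's reaction energy shifts by -4.0 kcal/mol, the chloro member's by -4.4 kcal/mol; that takes the difference from -6.1 kcal/mol to -6.5 kcal/mol: a change of 0.4 kcal/mol.

In this class, where 315 pairs of 253 reactions are counted, 0.2 kcal/mol is the median size of a difference's change, 4.0 kcal/mol that of a reaction energy's shift; in eight pairs out of ten the change is 0.4 kcal/mol or less; for the 240 pairs that can be ranked in electronic energy, the ranking in the zero-point-corrected energy is the same in 230, reversed in none and too close to call in 10; this pair is part of that count.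

For a pair of the class that was not counted, take the difference as it stands in electronic energy and use that value in the zero-point-corrected energy: eight pairs out of ten stay within 0.4 kcal/mol; of the 240 ranked pairs the ranking survives in 230; for a single reaction energy the median shift is 4.0 kcal/mol, two times the difference's 0.2 kcal/mol or more; the accuracy of the harmonic treatment is not what these counts test.

This pair's own difference changes by 0.4 kcal/mol between the two settings, within the rule's 0.4 kcal/mol; and the chloro member keeps the lower reaction energy from electronic energy to the zero-point-corrected energy.

How often such an estimate holds was counted on some computed cases of the class; for further cases it may hold less often.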